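At the reactant end of the path, every bond is still as drawn on the left of this reaction: `[CH:9]#[N+:2][S-:8].C[C:5]1=[CH:6]CCCC1=O>>C[C@@:5]12C(=O)CCC[C@@H:6]1[CH:9]=[N:2][S:8]2`. The step drawn here, read from left to right, is a 1,3-dipolar cycloaddition of a nitrile sulfide to an alkene.

The nitrile sulfide `[CH:9]#[N+:2][S-:8]` is a chain of three heavy atoms: C9, N2 and S8. C9 carries one hydrogen and is joined to N2 by a triple bond. N2 bears a formal plus charge, and S8 bears a formal minus charge. S8 is bonded to N2 alone.

The alkene partner `C[C:5]1=[CH:6]CCCC1=O` is a cyclic enone, a six-membered ring that holds a ketone group. Its double bond is C5-C6. C5 carries a methyl group and is bonded directly to the ketone carbon, so it has no hydrogen. C6 carries one hydrogen and is bonded to a ring methylene group. Three methylene groups lead round the ring from C6 to the ketone carbon.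

Two bonds form in this step. C9-C6 is a new bond that joins the carbon end of the nitrile sulfide to the hydrogen-bearing alkene carbon. S8-C5 is a new bond that joins the sulfur end to the methyl-bearing alkene carbon. C5-C6 drops to a single bond. C9-N2, a triple bond as drawn on the left, is a double bond as drawn on the right.

The product `C[C@:5]12[S:8][N:2]=[CH:9][C@H:6]1CCCC2=O` has two rings and carries no formal charges as drawn. The new ring has five members: three carbons, one nitrogen and one sulfur. It shares one bond with the old six-membered ring, and that shared bond is C5-C6. In the product, C5 bears the methyl group, the ketone carbon, C6 and S8. C6 bears its hydrogen, the ring methylene group, C5 and C9. C9 keeps its hydrogen, and S8 stands between N2 and C5. Both C5 and C6 are drawn as stereocentres, and the ketone group stands unchanged next to C5.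

A bond's progress is the share made of its change in Wiberg bond order from end to end of the path; the energies, electronic, in the gas phase, at B3LYP-D3(BJ)/def2-SVP, count from the complex of the two partners. 8.5 kcal/mol up to the saddle point, -34.9 kcal/mol from end to end of the path. The saddle point in numbers: C9-C6 2.20 Å (bond order 0.29) and S8-C5 2.95 Å (bond order 0.16). There the two forming bonds have come 23% of their way on the mean; in its class, 410 steps computed alike, the median is 27% and eight of ten lie between 22% and 32%: this step lies at the lower edge of that span, within a point of its end. Up to a reaction energy of -33.6 kcal/mol, their median, these steps make up the more downhill half, with saddle points at a median of 26%; the other half at 29%: in this class the bonds have come less far at the saddle points of the more downhill steps; this step is of the more downhill half. From class to class: of the 87 classes computed alike, the third whose median reaction energies are the most downhill (-107.9 kcal/mol to -31.5 kcal/mol) has its classes' saddle points at a median of 27%, the middle third 39%, the third at the uphill end (-9.5 kcal/mol to +39.7 kcal/mol) 51%; this step's class, at -33.6 kcal/mol, is of the first third; for related steps textbooks know this direction, the more downhill the earlier the saddle point, as the Hammond postulate. Eight of ten or more of the steps of this step's class keep within 5 points of its median; allow for as much on a next step of the class; less far the more downhill that next step is. B3LYP-D3(BJ)/def2-SVP puts this step's reaction energy too high: on the same geometries ωB97M-V/def2-TZVP gives -44.1 kcal/mol. At ωB97M-V/def2-TZVP the median reaction energy for this step's class would be about -44 kcal/mol in place of -33.6 kcal/mol.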